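`CC[C:1](C)=[N+:2]=[N-:5].c1cc([C:6]#[CH:8])ccn1>>CC[C@@:1]1(C)[N:2]=[N:5][CH:8]=[C:6]1c1ccncc1`

`CC[C:1](C)=[N+:2]=[N-:5].N#CC[C:6]#[CH:8]>>CC[C@:1]1(C)[N:2]=[N:5][CH:8]=[C:6]1CC#N`

Taken from left to right as drawn, each of the two reactions is a 1,3-dipolar cycloaddition of a diazo compound to an alkyne.

Both the 4-pyridyl member and the cyanomethyl member start from one and the same diazo compound, `CC[C:1](C)=[N+:2]=[N-:5]`: C1 carries a methyl group, an ethyl group and a double bond to N2, and N5 ends the chain, with a formal positive charge on N2 and a formal negative charge on N5. The other molecule on the left-hand side of each reaction is an alkyne, with the triple bond C6-C8 and a hydrogen on C8. The right-hand side of each reaction is one neutral molecule with a ring of five atoms: C1, N2, N5, C8 and C6 in sequence. Two bonds are new on the right-hand side, C1-C6 and N5-C8. No pair of atoms bonded on the left-hand side is parted on the right-hand side, but C1-N2 drops to a single bond and C6-C8 drops to a double bond. The one group that is changed stands on C6. In the 4-pyridyl member it is a pyridine ring, joined to C6 through the ring carbon opposite the ring nitrogen; in the cyanomethyl member it is a methylene carbon on C6 that bears the cyano group. On both sides of each reaction this group sits directly on C6, an atom whose bonds change: on the left at one end of the triple bond, on the right on the ring, next to C1 and C8.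

The four reaction energies are electronic energies, computed for the gas phase; at neither level is a structure relaxed again: reactants and products stand as optimised at B3LYP-D3(BJ)/def2-SVP; either member's reaction energy is a difference between the separate, relaxed molecules of the two sides: right-hand side less left-hand side; which member has the lower, that is the more negative, reaction energy is said only for differences above 1.0 kcal/mol. The reaction energies at B3LYP/def2-SVP are -47.1 kcal/mol (the 4-pyridyl member) and -50.8 kcal/mol (the cyanomethyl member): a difference of 3.7 kcal/mol, and the cyanomethyl member lies lower. At B3LYP-D3(BJ)/def2-SVP the 4-pyridyl member shows a reaction energy of -57.2 kcal/mol, the cyanomethyl member one of -59.5 kcal/mol; the cyanomethyl member's reaction energy is the lower of the two, by 2.3 kcal/mol. On paper, the cyanomethyl member's reaction forwards and the 4-pyridyl member's backwards add up to an exchange, whose energy is the cyanomethyl member's reaction energy less the 4-pyridyl member's. Between B3LYP/def2-SVP and B3LYP-D3(BJ)/def2-SVP the shifts in reaction energy are -10.1 kcal/mol for the 4-pyridyl member, -8.7 kcal/mol for the cyanomethyl member; the difference was -3.7 kcal/mol and becomes -2.3 kcal/mol: a change of 1.4 kcal/mol. The count for this class covers 566 pairs built from 491 reactions: the median sizes are 6.8 kcal/mol for the shift of a reaction energy and 0.8 kcal/mol for the change of a difference; in eight pairs out of ten the change stays at 1.6 kcal/mol or less; a lower member can be named at B3LYP/def2-SVP in 415 pairs: at B3LYP-D3(BJ)/def2-SVP the same member is lower in 372, the other in 7, and the call is too close in 36; this pair is one of the pairs counted for the class. Looking ahead to the next pair of this class, take the difference at B3LYP-D3(BJ)/def2-SVP to be its value at B3LYP/def2-SVP: within 1.6 kcal/mol of that value eight times out of ten; of the 415 ranked pairs the ranking survives in 372; a difference changes by 0.8 kcal/mol in the median, a reaction energy on its own shifts by 6.8 kcal/mol: at least twice as much; the 1.6 kcal/mol reflects how the differences scatter, not how accurate either level is. Held against that rule, this pair's difference changes by 1.4 kcal/mol, within the rule's 1.6 kcal/mol; and the cyanomethyl member keeps the lower reaction energy from B3LYP/def2-SVP to B3LYP-D3(BJ)/def2-SVP.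

How often such an estimate holds was counted on some computed cases of the class; for further cases it may hold less often.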